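`FC(F)(F)[C:8]([CH:2]=[CH2:6])=[CH2:4].O=C1C=C(Br)C(=O)[CH:1]=[CH:3]1`

How much does the group on C8 change the way these dienes add to the bromine-bearing ring, and what else changes with it?

Let us start with the drawing and take one member to look at closely: `FC(F)(F)[C:8]([CH:2]=[CH2:6])=[CH2:4].O=C1C=C(Br)C(=O)[CH:1]=[CH:3]1>>O=C1C=C(Br)C(=O)[C@@H:1]2[CH2:6][CH:2]=[C:8](C(F)(F)F)[CH2:4][C@H:3]12`. In the diene `[CH2:6]=[CH:2][C:8](=[CH2:4])C(F)(F)F`, C4 and C6 are the methylene ends, and C2 and C8 are the inner carbons. The trifluoromethyl group sits on C8, which is bonded directly to C4 and reaches C6 through C2. In the dienophile `O=C1[CH:3]=[CH:1]C(=O)C(Br)=C1`, C1 and C3 are the two ring carbons of the double bond that reacts, each bearing one hydrogen and each bonded to a carbonyl carbon. The bromine stands on the other double bond of that ring, on the carbon bonded to the carbonyl carbon next to C1. So neither the varied group nor the bromine sits on an atom that takes up a new bond.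

Two bonds form, C6-C1 and C4-C3, and the reacting atoms make a ring of six atoms at the transition state. On the way to the product `O=C1C=C(Br)C(=O)[C@@H:1]2[CH2:6][CH:2]=[C:8](C(F)(F)F)[CH2:4][C@H:3]12`, C2-C8 rises to a double bond, while C6-C2, C8-C4 and C1-C3 each drop to a single bond.

The other three members differ from this one on C8 alone: `[CH2:6]=[CH:2][C:8](=[CH2:4])C` carries the methyl group, `[CH2:6]=[CH:2][C:8](=[CH2:4])Cl` the chloro group and `[CH2:6]=[CH:2][C:8](=[CH2:4])F` the fluoro group. The dienophile stays the same throughout. Two groups reach C8 through a carbon atom, the trifluoromethyl group and the methyl group. The other two reach it through a halogen atom, the chloro group and the fluoro group.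

What should such a group do? The forecaster reasoned that the two carbonyl groups and the bromine would make the dienophile strongly electron-poor. It reasoned that the diene would supply the electrons, and that whatever enriched the diene should lower the barrier. The forecaster expected that the methyl group would enrich the diene mildly and give the lowest barrier. The forecaster reasoned that the pull and the lone-pair donation of the chloro group would nearly cancel, which should leave that member a little behind methyl. The forecaster judged that the fluoro group would withdraw strongly and donate back poorly (the latter a mistake, since fluorine is a better π donor than chlorine), and that its barrier would stand above the chloro one. The forecaster reasoned that the trifluoromethyl group would have no lone pairs to donate, and that it should drain the diene and give the highest barrier of the four.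

With that in mind, we can turn to the calculation. Unless something else is named, an energy here is an electronic energy at ωB97M-V/def2-TZVP on geometries from B3LYP-D3(BJ)/def2-SVP in the gas phase, and a barrier is counted from the separated molecules. The members are compared by their exo transition states, and the endo ones are left out. As for the four barriers, the blind forecast that the barriers would rise in the order the methyl member, the chloro member, the fluoro member and the trifluoromethyl member does not hold: in rising order of the barrier in electronic energy above the separated molecules at ωB97M-V/def2-TZVP//B3LYP-D3(BJ)/def2-SVP in the gas phase: the trifluoromethyl member, 14.9 kcal/mol, and the methyl member, 15.8 kcal/mol, and the chloro member, 15.9 kcal/mol, about the same; the fluoro member, 17.0 kcal/mol. The spread across the series comes to a range of 2.1 kcal/mol between the lowest and the highest value of the barrier in electronic energy above the separated molecules at ωB97M-V/def2-TZVP//B3LYP-D3(BJ)/def2-SVP in the gas phase in the series. Beside it stands a range of 2.6 kcal/mol between the lowest and the highest value of the barrier in electronic energy above the separated molecules at B3LYP-D3(BJ)/def2-SVP in the gas phase in the series.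

What about the reaction energy of each member? In rising order of the reaction energy in electronic energy between the separate, relaxed molecules of the two sides at ωB97M-V/def2-TZVP//B3LYP-D3(BJ)/def2-SVP in the gas phase: the trifluoromethyl member, -47.7 kcal/mol; the methyl member, -46.0 kcal/mol, and the chloro member, -45.9 kcal/mol, and the fluoro member, -45.1 kcal/mol, about the same.

Next, how far have the new bonds come at the saddle point? The charges are IAO charges and the bond orders are of Wiberg's kind, in the IAO basis, at B3LYP-D3(BJ)/def2-SVP. The transition state is early in all four members. Take the two carbon-linked groups in turn. C6-C1 at the transition state of the trifluoromethyl member, 2.30 Å, is longer than C4-C3, 2.22 Å, and at the transition state of the trifluoromethyl member, C4-C3 and C6-C1 are about equally far along. C6-C1 at the transition state of the methyl member, 2.31 Å, is longer than C4-C3, 2.23 Å, and C4-C3 and C6-C1 are about equally far along at the transition state of the methyl member. Turning to the halogens, C4-C3 at the transition state of the chloro member, 2.20 Å, is shorter than C6-C1, 2.31 Å, and C4-C3 at the transition state of the fluoro member, 2.21 Å, is shorter than C6-C1, 2.30 Å.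

One atom remains to look at: C4, the end bonded to C8. There the carbon-linked groups give a charge of -0.22 e on C4 at the transition state of the trifluoromethyl member and a charge of -0.24 e on C4 at the transition state of the methyl member. The halogen groups give a charge of -0.25 e on C4 at the transition state of the chloro member and a charge of -0.29 e on C4 at the transition state of the fluoro member.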